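`C[C:2](=[O:6])[CH:10]=[C:4]=[O:8].C/[N:5]=[CH:7]/c1ccccc1`

Notes to self on this step, for later.

Groups on the reacting atoms as drawn: C2 carries a methyl group and the carbonyl oxygen O6, C10 sits between C2 and C4 and carries one hydrogen, C4 carries O8, N5 carries a methyl group, and C7 carries one hydrogen and a phenyl ring: `C[C:2](=[O:6])[CH:10]=[C:4]=[O:8].C/[N:5]=[CH:7]/c1ccccc1>>C[C:2]1=[CH:10][C:4](=[O:8])[N:5](C)[C@@H:7](c2ccccc2)[O:6]1`.

The step drawn here, read from left to right, is a [4+2] cycloaddition of an alpha-oxoketene with an imine to a 2,3-dihydro-1,3-oxazin-4-one.

The left side has two molecules. The ketene is an open chain, with a carbonyl at C2 joined by a single bond to C10, and double bonds at C10-C4 and C4-O8. The imine has its double bond at C7-N5.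

The right side is one molecule with a six-membered ring, and a phenyl ring hangs off it as a substituent.

Two bonds form. O6-C7 is a new bond, from the ketone oxygen of the ketene to the imine carbon. C4-N5 is a new bond too, from the central ketene carbon to the imine nitrogen. Nothing breaks outright in the drawing.

C2-C10 rises to a double bond. O6-C2 drops to a single bond. C10-C4 drops to a single bond. C7-N5 drops to a single bond.

In the product, O6 is an ether-type oxygen bridging C2 and C7. N5 has three carbon neighbours, one of them the carbonyl carbon C4, which makes an amide unit. C7 bears four different substituents, and the product is drawn as one enantiomer.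

The geometries come from B3LYP-D3(BJ)/def2-SVP and stay the same at both levels; the energies are electronic, in the gas phase; by reaction energy is meant the difference between the separate, relaxed molecules of the two sides.

For this step the calculation gives a reaction energy of -38.2 kcal/mol at B3LYP-D3(BJ)/def2-SVP and of -29.6 kcal/mol at B3LYP-D3(BJ)/def2-TZVP; that is a shift of +8.6 kcal/mol.

Among the 40 steps counted for this class, the median shift is +11.1 kcal/mol and eight of ten fall between +8.6 kcal/mol and +12.3 kcal/mol; among those counted, this step lies at the lower end of that span.

Given a further step of the class, add 11.1 kcal/mol to the value at B3LYP-D3(BJ)/def2-SVP, and the result estimates its reaction energy at B3LYP-D3(BJ)/def2-TZVP; the margin is 2.5 kcal/mol, that span's farthest reach from its median; such a margin covers the move from one level to the other and says nothing of the error left at the second.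

For this step the rule yields -38.2 kcal/mol plus 11.1 kcal/mol, that is -27.1 kcal/mol; the calculation at B3LYP-D3(BJ)/def2-TZVP has -29.6 kcal/mol, a gap of 2.5 kcal/mol, inside the margin.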